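What could the forecaster see? It had the two structures, the bonds that change, the level of theory and the medium. It had no energy, no length and no charge from the calculation. It never saw a transition state.

I start from the same drawing. The reactant is `[C-:8]#[N+:4][c:7]1ccccc1C(C)=O`. That is a benzene ring with an acetyl group on one carbon and an isocyano group on the neighbouring carbon, C7. Inside that group N4 is joined to C7, and C8 sits at the open end. The product is `CC(=O)c1cccc[c:7]1[C:8]#[N:4]`. The acetyl group stays where it was. C7 now holds C8, and N4 sits at the open end. So C7-C8 forms and C7-N4 breaks. C8 and N4 stay joined to each other throughout.

The step drawn here, read from left to right, is a rearrangement of an isocyanide to a nitrile.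

Now the forecast. The forecaster pictured C7 bridging N4 and C8 at the transition state. The forecaster reasoned that the pi system of the ring could support that bridge. It argued that the acetyl group should weaken this support slightly. It expected a barrier somewhat below that of an alkyl migration. At the transition state, C7-N4 should be stretched and C7-C8 should still be well beyond a normal single bond. The forecaster assumed that the nitrile should be far more stable than the isocyanide. It concluded that so strong a driving force should place the transition state early.

Now the calculation, one item at a time. I take the breaking bond. In the calculation it starts with C7-N4 measuring 1.38 Å at the reactant end of the path. Then comes C7-N4 measuring 1.78 Å at the transition state. The forecast of 1.80 Å for C7-N4 is 0.02 Å longer than the calculated value and counts as a hit.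

Now the forming bond. The optimised structure has C7-C8 measuring 1.64 Å. The forecast of 1.85 Å for C7-C8 is 0.21 Å longer than the calculated value. I follow the same bond on to the end of the path, and there stands C7-C8 measuring 1.44 Å at the product end of the path.

The structure itself needs a check. It carries a single imaginary frequency of 380i cm-1. What moves in that mode? Of the stretching of the two forming and breaking bonds in the imaginary mode, C7-N4 makes up 79%. And of the stretching of the two forming and breaking bonds in the imaginary mode, C7-C8 makes up 21%.

How high is this point? I fix the terms: unless something else is named, an energy here is an electronic energy at ωB97X-D/def2-TZVP on geometries from B3LYP-D3(BJ)/def2-SVP in the gas phase, and a barrier is counted from the minimum at the reactant end of the path. The climb to this structure comes out as a barrier in electronic energy above the minimum at the reactant end of the path at ωB97X-D/def2-TZVP//B3LYP-D3(BJ)/def2-SVP in the gas phase that comes to 38.9 kcal/mol. The blind forecast of 35.0 kcal/mol for the barrier in electronic energy above the minimum at the reactant end of the path at ωB97X-D/def2-TZVP//B3LYP-D3(BJ)/def2-SVP in the gas phase lies 3.9 kcal/mol under the calculated value.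

On the far side stands a -20.6 kcal/mol reaction energy in electronic energy between the minima at the two ends of the path at ωB97X-D/def2-TZVP//B3LYP-D3(BJ)/def2-SVP in the gas phase. The path has a single stage.

One question remains, and it needs the electrons. Bond orders are Wiberg bond orders in the IAO basis and charges are IAO charges, at B3LYP-D3(BJ)/def2-SVP.

I go through the three atoms one by one. For the ring carbon I read a charge of 0.09 e on C7 at the reactant end of the path, then a charge of 0.10 e on C7 at the transition state. For the nitrogen I read a charge of -0.10 e on N4 at the reactant end of the path, then a charge of -0.18 e on N4 at the transition state. For the terminal carbon I read a charge of -0.07 e on C8 at the reactant end of the path, then a charge of -0.06 e on C8 at the transition state.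

Then the bonds themselves. How far have they come at this point? The structure shows a C7-C8 bond order of 0.68 and a C7-N4 bond order of 0.46. C7-C8 has covered 61% of the way to its product bond order. For the breaking bond, C7-N4 has covered 58% of the way to its product bond order. Across the pair, the two forming and breaking bonds have made 60% of their change in bond order on average.

Where does this transition state sit on the path? The blind forecast that the transition state would be early does not hold: this is a central transition state.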